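What happens in `C[Si](C)(C)C[C@@H:1]([CH:4]=[CH2:3])[O:9][C:2]#[N:6]>>C[Si](C)(C)C/[CH:1]=[CH:4]/[CH2:3][N:6]=[C:2]=[O:9]`, and how high is the barrier for it?

Begin with the bonds that have to be made and broken: N6-C3 forms and O9-C1 breaks. That is one new bond and one lost bond, and the rest of the step can be read from those two.

Take the reactant atom by atom. C1 is a stereocentre with four different partners: a hydrogen, a trimethylsilylmethyl group, the vinyl group made of C4 and C3, and the oxygen O9. O9 is also bonded to the cyano carbon C2, and C2 is triply bonded to the nitrogen N6. So the molecule is an allylic cyanate, with C1, C4 and C3 as its allyl part and O9, C2 and N6 as its cyanate part.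

Now look at the two ends that meet. N6 is the outer end of the cyanate part, and C3 is the methylene end of the vinyl group. The new bond therefore attaches nitrogen to the allyl carbon at the opposite end from C1, the carbon that held the oxygen.

Every atom between those two ends has to rearrange its bonding. In the allyl part, C1-C4 rises to a double bond and C4-C3 drops to a single bond. In the cyanate part, C2-O9 rises to a double bond and N6-C2 goes from triple to double. At the saddle point the reacting atoms form a ring of six atoms, running O9, C1, C4, C3, N6, C2.

The product is an isocyanate: C2 stands between N6 and O9 with a double bond to each, and N6 is attached to the methylene carbon C3. C1 is now an alkene carbon, the new double bond is drawn trans, and the stereocentre of the reactant is gone. No bond of the trimethylsilylmethyl group changes.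

Each number in a solvent rests on single points at the gas-phase geometries, in electronic energy at B3LYP-D3(BJ)/def2-SVP, and is set against the gas phase; the barrier is counted from the minimum at the reactant end of the path; up to 0.5 kcal/mol counts as about the same.

The calculation gives this rearrangement a barrier of 10.6 kcal/mol in the gas phase.

In the conductor-like model acetonitrile lowers the barrier by 3.2 kcal/mol and toluene lowers it by 1.7 kcal/mol.

In SMD acetonitrile lowers the barrier by 3.8 kcal/mol and toluene lowers it by 2.1 kcal/mol.

Between the conductor-like model and SMD the barrier differs most for acetonitrile: by 0.6 kcal/mol, SMD's being the lower.

By charge is meant the IAO charge.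

The labelled atoms are C1, C4 and C3 of the allyl part and O9, C2 and N6 of the cyanate part, and at them N6-C3 forms, O9-C1 breaks, C1-C4 and C2-O9 rise to double bonds, C4-C3 drops to a single bond, and N6-C2 goes from triple to double.

Signs aside, the labelled atoms bear 0.11 e more charge at the transition state than at the reactant end of the path.

Of every 100 steps computed alike whose labelled atoms bear over 0.10 e more charge, signs aside, at the transition state, acetonitrile in the conductor-like model lowers the barrier in 73, leaves it about the same in 20 and raises it in 7: this step is one of the 73 with the lower barrier; in SMD acetonitrile lowers this step's barrier.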